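`CC(C)(C)/[CH:9]=[N+:4](/C)[O-:3].C1[CH:1]=[CH:8]1>>CC(C)(C)[C@@H:9]1[N:4](C)[O:3][C@H:8]2C[C@@H:1]12`

`C/[CH:9]=[N+:4](/C)[O-:3].C1[CH:1]=[CH:8]1>>C[C@@H:9]1[N:4](C)[O:3][C@H:8]2C[C@@H:1]12`

Read from left to right, both reactions drawn here are of one class: each is a 1,3-dipolar cycloaddition of a nitrone to an alkene.

The tert-butyl member and the methyl member share one alkene and one nitrone core. The alkene is cyclopropene: a three-membered carbon ring with a double bond between C1 and C8, each of these two carbons bearing one hydrogen, and a methylene group bonded to both. In the nitrone core, C9 is double-bonded to N4, and N4 carries a methyl group and a formal positive charge. O3, singly bonded to N4, carries a formal negative charge. In both reactions two bonds form, C9-C1 and O3-C8. C9-N4 drops to a single bond, and C1-C8 drops to a single bond. The one group that is changed stands on C9, beside its single hydrogen: a tert-butyl group in the tert-butyl member, a methyl group in the methyl member. It therefore sits directly on an atom that gains a new bond. Each product is neutral and bicyclic: a five-membered ring of one nitrogen, one oxygen and three carbons shares a carbon-carbon bond with a three-membered carbon ring. The nitrogen carries its methyl group, and the ring carbon next to it carries the changed group.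

Gaps of 1.0 kcal/mol or less are left uncalled; a barrier means, for both members, the height above the separated molecules; each structure is optimised at B3LYP-D3(BJ)/def2-SVP, and the harmonic frequencies are computed on it at the same level; the level B3LYP-D3(BJ)/def2-SVP and the gas phase hold for every barrier here; a zero-point-corrected energy holds the electronic energy and the zero-point energy of the harmonic vibrations.

In electronic energy, the tert-butyl member has a barrier of 6.4 kcal/mol and the methyl member one of 4.3 kcal/mol, a gap of 2.1 kcal/mol with the methyl member as the lower.

In the zero-point-corrected energy the calculation gives 7.8 kcal/mol for the tert-butyl member and 6.0 kcal/mol for the methyl member; the methyl member's is the lower by 1.8 kcal/mol.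

The change from electronic energy to the zero-point-corrected energy moves the tert-butyl member's barrier by +1.4 kcal/mol and the methyl member's by +1.7 kcal/mol: the gap (the methyl member's barrier less the tert-butyl member's) goes from -2.1 kcal/mol to -1.8 kcal/mol and so moves by 0.3 kcal/mol.

Among 161 counted pairs that 208 reactions of the class form, barriers move by 1.6 kcal/mol in the median, gaps by 0.2 kcal/mol, each taken without its sign; in eight of ten pairs the gap moves by 0.4 kcal/mol at most; of the 97 pairs whose gap is called in electronic energy, the order is kept in the zero-point-corrected energy by 88, turned round by none and too close to call for 9; this pair is among those counted.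

If a further pair of this class is in question, take the gap in electronic energy as the estimate of the gap in the zero-point-corrected energy, usually to within 0.4 kcal/mol; against a gap's 0.2 kcal/mol, a barrier's own median move is 1.6 kcal/mol: twice as much or more; these numbers leave aside how near the harmonic treatment comes to the truth.

Worked on this pair: a move of 0.3 kcal/mol, within the 0.4 kcal/mol that eight of ten keep; the pair's order holds: the methyl member has the lower barrier in electronic energy and in the zero-point-corrected energy.

How often such an estimate holds was counted on some computed cases of the class; for further cases it may hold less often.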